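The question is this: when the diene `FC(F)(F)/[CH:4]=[CH:7]/[CH:9]=[CH2:5]` meets the dienophile `FC(F)[CH:1]=[O:8]`, what barrier does each of the four rival paths to a six-membered ring show, and what sets their transition states apart?

Two bonds have to be made, one to C1 and one to O8, and no bond breaks outright. C1-O8 drops to a single bond, C4-C7 and C9-C5 each drop to a single bond, and C7-C9 rises to a double bond. The partners for C1 and O8 are the two diene ends: C4, which carries the trifluoromethyl group, and C5, the methylene end. C1 carries the difluoromethyl group. That leaves two pairings. In the ortho pairing C4-C1 and C5-O8 form, as drawn in `FC(F)(F)/[CH:4]=[CH:7]/[CH:9]=[CH2:5].FC(F)[CH:1]=[O:8]>>FC(F)[C@H:1]1[C@@H:4](C(F)(F)F)[CH:7]=[CH:9][CH2:5][O:8]1`, and the new ring holds the two carbons with the fluorinated groups side by side. In the meta pairing C5-C1 and C4-O8 form, as in `FC(F)(F)/[CH:4]=[CH:7]/[CH:9]=[CH2:5].FC(F)[CH:1]=[O:8]>>FC(F)[C@H:1]1[CH2:5][CH:9]=[CH:7][C@@H:4](C(F)(F)F)[O:8]1`, and O8 stands between those two carbons.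

Each pairing comes in an endo and an exo form, which makes four paths by name: endo ortho, endo meta, exo meta and exo ortho. Within a pairing the two forms make the same bonds, and their drawn products differ in the configuration at C1. Three things stay open. How far have the new bonds come at each transition state? How high is each barrier? Do the two new bonds of a path move at one pace?

The bond orders are of Wiberg's kind, in the IAO basis and the charges are IAO charges, at B3LYP-D3(BJ)/def2-SVP. On each path the reacting atoms form a ring of six atoms at the transition state. With the ortho pairing in its endo form, on average the two forming bonds stand at 40% of their change in bond order at the transition state of the endo ortho path. In the exo form of that pairing, on average the two forming bonds stand at 40% of their change in bond order at the transition state of the exo ortho path. Turning to the meta pairing, on average the two forming bonds stand at 39% of their change in bond order at the transition state of the endo meta path, and in its exo form on average the two forming bonds stand at 39% of their change in bond order at the transition state of the exo meta path.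

Where does charge sit on the carbons that meet C1? The ortho forms show C4 with a charge of -0.21 e at the transition state of the endo ortho path and C4 with a charge of -0.23 e at the transition state of the exo ortho path. The meta forms show C5 with a charge of -0.27 e at the transition state of the endo meta path and C5 with a charge of -0.29 e at the transition state of the exo meta path. For the opposite diene end, the endo forms show C5 with a charge of -0.12 e at the transition state of the endo ortho path and C4 with a charge of -0.06 e at the transition state of the endo meta path.

Now the heights. For the energies, the setting, unless another is named: electronic energy, ωB97M-V/def2-TZVP//B3LYP-D3(BJ)/def2-SVP, the gas phase, with a barrier measured from the separated molecules. Taking the paths in turn, the calculation arrives at a barrier of 21.6 kcal/mol in electronic energy above the separated molecules at ωB97M-V/def2-TZVP//B3LYP-D3(BJ)/def2-SVP in the gas phase on the endo ortho path. Beside it stands a barrier of 21.3 kcal/mol in electronic energy above the separated molecules at ωB97M-V/def2-TZVP//B3LYP-D3(BJ)/def2-SVP in the gas phase on the endo meta path. Then comes a barrier of 22.2 kcal/mol in electronic energy above the separated molecules at ωB97M-V/def2-TZVP//B3LYP-D3(BJ)/def2-SVP in the gas phase on the exo meta path. The fourth path comes to a barrier of 23.0 kcal/mol in electronic energy above the separated molecules at ωB97M-V/def2-TZVP//B3LYP-D3(BJ)/def2-SVP in the gas phase on the exo ortho path.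

For the two endo forms, the barrier in electronic energy above the separated molecules at ωB97M-V/def2-TZVP//B3LYP-D3(BJ)/def2-SVP in the gas phase of the endo meta path and that of the endo ortho path lie 0.3 kcal/mol apart, which counts as about the same. The endo meta path and the endo ortho path lie too close to name a winner. Across the two forms of the ortho pairing, the barrier in electronic energy above the separated molecules at ωB97M-V/def2-TZVP//B3LYP-D3(BJ)/def2-SVP in the gas phase on the exo ortho path, 23.0 kcal/mol, is higher than that on the endo ortho path, 21.6 kcal/mol. Across the two forms of the meta pairing, the barrier in electronic energy above the separated molecules at ωB97M-V/def2-TZVP//B3LYP-D3(BJ)/def2-SVP in the gas phase of the endo meta path and that of the exo meta path lie 0.9 kcal/mol apart, which counts as about the same. The four paths show a range of 1.7 kcal/mol between the lowest and the highest value of the barrier in electronic energy above the separated molecules at ωB97M-V/def2-TZVP//B3LYP-D3(BJ)/def2-SVP in the gas phase in the series.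

Now the pace of the two new bonds. In rising order of the synchronicity at the transition state: the endo meta path, 0.79; the exo meta path, 0.86, and the endo ortho path, 0.87, about the same; the exo ortho path, 0.95. Which new bond stands where on the endo meta path? At the transition state of the endo meta path, C4-O8 is less advanced than C5-C1.

What of the place of each transition state along its path? The transition state of the endo ortho path is central. The transition state of the endo meta path is early, the transition state of the exo meta path is early, and the transition state of the exo ortho path is early.

And the finished rings? In rising order of the reaction energy in electronic energy between the separate, relaxed molecules of the two sides at ωB97M-V/def2-TZVP//B3LYP-D3(BJ)/def2-SVP in the gas phase: the exo meta path, -34.2 kcal/mol, and the endo meta path, -33.5 kcal/mol, about the same; the exo ortho path, -32.2 kcal/mol, and the endo ortho path, -31.9 kcal/mol, about the same.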